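The reactant `[CH2:8]=[CH:9]/[CH:5]=[C:4](\[CH:7]=[CH2:6])C(=O)CC` carries a propanoyl group on C4, and `[CH2:8]=[CH:9]/[CH:5]=[C:4](\[CH:7]=[CH2:6])c1cccc(C#N)c1` carries a 3-cyanophenyl group on the same atom. The rest of the two molecules is identical. From C4 one arm runs through C7 to the methylene end C6, and the other runs through C5 and C9 to the methylene end C8. C8-C6 forms between these ends. C9-C5 and C4-C7 rise to double bonds, while C8-C9, C5-C4 and C7-C6 drop to single bonds. The products, `CCC(=O)[C:4]1=[CH:7][CH2:6][CH2:8][CH:9]=[CH:5]1` and `N#Cc1cccc([C:4]2=[CH:7][CH2:6][CH2:8][CH:9]=[CH:5]2)c1`, each contain a six-membered ring. The varied group stands on an atom that keeps all its neighbours, two bonds away from C6 and three from C8. The forecaster reasoned that a group on this internal carbon would act mainly through electronic communication with the closing array. It expected the aryl ring to conjugate with the triene in the reactant and in the transition state alike. The forecaster thought the distant cyano group would tune that ring only mildly. It judged the carbonyl attached directly to C4 to be the stronger acceptor. The ketone should stabilize the transition state somewhat more than its reactant, and the propanoyl member should have the lower barrier of the two. The forecaster assumed that both groups would conjugate from the same position, and it expected this to keep the two barriers close. Energies are given in electronic energy at ωB97M-V/def2-TZVP//B3LYP-D3(BJ)/def2-SVP in the gas phase, unless something else is named, and a barrier is counted from the reactant at its lowest located minimum. The blind forecast that the propanoyl member would have the lower barrier holds: the barrier in electronic energy above the reactant at its lowest located minimum at ωB97M-V/def2-TZVP//B3LYP-D3(BJ)/def2-SVP in the gas phase for the propanoyl member, 25.8 kcal/mol, is lower than that for the 3-cyanophenyl member, 29.2 kcal/mol. On the size of the separation, the blind forecast of 1.5 kcal/mol for the gap by which the propanoyl member would lie below the other, both barriers taken in electronic energy above the reactant at its lowest located minimum at ωB97M-V/def2-TZVP//B3LYP-D3(BJ)/def2-SVP in the gas phase, came out 1.9 kcal/mol too small, which counts as a hit. With the propanoyl group on C4 as the one change from the 3-cyanophenyl member, the barrier in electronic energy above the reactant at its lowest located minimum at ωB97M-V/def2-TZVP//B3LYP-D3(BJ)/def2-SVP in the gas phase of the propanoyl member lies 3.4 kcal/mol below that of the 3-cyanophenyl member. Each transition state then raises the question of the bond that forms, C8-C6, and of the charges at its two ends. Charges are IAO charges and bond orders are Wiberg bond orders in the IAO basis, at B3LYP-D3(BJ)/def2-SVP. The two members are about the same in the C8-C6 distance, the charge on C8 and the charge on C6, all at the transition state. Along the path, the transition state is central in both members. At the end of the step stand the two closed rings, and the reaction energy in electronic energy between the separate, relaxed molecules of the two sides at ωB97M-V/def2-TZVP//B3LYP-D3(BJ)/def2-SVP in the gas phase for the propanoyl member, -24.3 kcal/mol, is lower than that for the 3-cyanophenyl member, -21.0 kcal/mol. Turning to the method used for the geometries, the barrier in electronic energy above the reactant at its lowest located minimum at B3LYP-D3(BJ)/def2-SVP in the gas phase for the 3-cyanophenyl member, 26.6 kcal/mol, is higher than that for the propanoyl member, 23.8 kcal/mol.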